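As drawn, the reactant `[NH2:9][C:1]1=[C:2](O)[CH2:6]C1` is a four-membered carbon ring with one double bond, between C1 and C2. C1 carries an amino group, whose nitrogen is N9, and C2 carries a hydroxyl group. C6 is the saturated ring carbon next to C2, and the remaining ring carbon links C6 back to C1. The labelled reaction is `O[C:2]1=[C:1]([NH2:9])C[CH2:6]1>>[H]/[N:9]=[C:1]1\C[CH:6]=[C:2]1O.[H][H]`. Two bonds break, C6-H6 and N9-H9, and one bond, H9-H6, forms, so the two hydrogen atoms leave as `[H][H]`. Among the carbon and nitrogen atoms, C6-C2 rises to a double bond, C2-C1 drops to a single bond, and C1-N9 rises to a double bond. The organic product is `[H]/N=C1\CC=C1O`. The reacting atoms form a ring of six atoms at the transition state.

What would one expect from these structures alone? The forecaster reasoned that a cyclic array of this kind should be passed in a single sweep with no intermediate. It reasoned that two strong bonds to hydrogen must be given up, and, mistakenly, that the return from the new bond between the hydrogens and from conjugation in the product should be small; that new bond is in fact a strong one too. The forecaster thought the hydroxyl and amino groups would loosen the bond at C6 only slightly, so the barrier was expected to be costly. On the sequence, the forecaster judged the allylic bond C6-H6 to be the weaker of the two breaking bonds, and it reasoned that this bond should stretch first while N9-H9 would come after it as the hydrogens close on each other. The forecaster assumed an energetically unfavourable reaction, so the saddle point was expected to look like the product.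

Two conventions are needed for the path. For the energies, the level is B3LYP-D3(BJ)/def2-SVP in the gas phase and the energies are given in electronic energy, unless something else is named; a barrier is counted from the minimum at the reactant end of the path. For the bonding, bond orders are Wiberg bond orders in the IAO basis and charges are IAO charges.

The place to look is the top of the path, where the two hydrogen atoms stand between their old partners and each other. There, 37% into the stretch of the path in which the bonds change, the electronic energy at B3LYP-D3(BJ)/def2-SVP in the gas phase stands at 80.8 kcal/mol above the minimum at the reactant end of the path; H9-H6 is 1.09 Å long (bond order 0.43), C6-H6 is 1.54 Å long (0.43), N9-H9 is 1.40 Å long (0.47). The climb to this point comes out as an 80.8 kcal/mol barrier in electronic energy above the minimum at the reactant end of the path at B3LYP-D3(BJ)/def2-SVP in the gas phase. A single-point refinement on the same geometry yields an 85.7 kcal/mol barrier in electronic energy above the minimum at the reactant end of the path at ωB97M-V/def2-TZVP//B3LYP-D3(BJ)/def2-SVP in the gas phase. As to the height, the blind forecast of 68.0 kcal/mol for the barrier in electronic energy above the minimum at the reactant end of the path at B3LYP-D3(BJ)/def2-SVP in the gas phase lies 12.8 kcal/mol under the calculated value.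

The location of this point within the bond changes is the next question, and here the blind forecast that the transition state would be late does not hold: judged by how far the bond changes have come, the transition state is central.

For the two breaking bonds, the matter is their sequence: the forecast that C6-H6 would change before N9-H9 along the path does not hold: along the path C6-H6 and N9-H9 change together.

The forecast that the path would run in one stage holds: along the path the bonds change in one stage.

What remains is the product end, where the question is how the hydrogen molecule stands relative to C6 and N9 and what the energy is there. In the calculation, 95% into the stretch of the path in which the bonds change, the electronic energy at B3LYP-D3(BJ)/def2-SVP in the gas phase stands at 55.8 kcal/mol above the minimum at the reactant end of the path; H9-H6 is 0.79 Å long (bond order 0.92), C6-H6 is 2.11 Å long (0.04), N9-H9 is 1.95 Å long (0.06).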